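`c1csc([C:6]#[CH:9])c1.C[B:5](C)[Cl:4]`

Notes on this step, for later. C6 carries a thiophene ring, C9 carries one hydrogen, and a triple bond joins the two. B5 carries two methyl groups and Cl4. As drawn: `c1csc([C:6]#[CH:9])c1.C[B:5](C)[Cl:4]>>C[B:5](C)/[C:6](c1cccs1)=[CH:9]\[Cl:4]`. C6-B5 forms, C9-Cl4 forms and B5-Cl4 breaks. On the right-hand side, B5 sits on C6 and Cl4 sits on C9, with the thiophene ring still on C6 and the hydrogen still on C9. As drawn, from left to right, this step is a haloboration of an alkyne, boron and the halogen adding to one side over four centres.

The forecaster inferred from the product geometry that a single transition state would hold B5, C6, C9 and Cl4 in one ring. Boron was expected to act as the electrophile. The forecaster reasoned that the thiophene ring would feed electron density into C6 and make it the natural site for boron, a premise that is probably mistaken, since a donor ring makes the far carbon, C9, the more nucleophilic one. On that premise, C6-B5 should change first. The pi electrons should slide toward boron, while Cl4 should swing over to C9. The forecaster reasoned that the transfer of chlorine would lag because the strong boron-chlorine bond would have to stretch before C9 could accept it. The forecaster argued that a positive charge at C9 would have no stabilising neighbour, so chlorine would have to follow closely and the path would run in one stage. The transition state should sit roughly midway. The forecaster reasoned that the barrier would be paid for by stretching the boron-chlorine bond and bending the linear alkyne.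

Onto the path. What follows is electronic energy at B3LYP-D3(BJ)/def2-SVP in the gas phase wherever nothing else is named, with each barrier counted from the complex of the two partners. By bond order is meant the Wiberg bond order in the IAO basis, by charge the IAO charge.

Take C6-B5, C9-Cl4 and B5-Cl4 in turn at this point: 25% into the stretch of the path in which the bonds change, the electronic energy at B3LYP-D3(BJ)/def2-SVP in the gas phase stands at 19.8 kcal/mol above the complex of the two partners; C6-B5 is 2.05 Å long (bond order 0.28), C9-Cl4 is 2.61 Å long (0.05), B5-Cl4 is 1.89 Å long (0.90).

Where does the transition state lie? The transition state comes at 40% of the stretch of the path in which the bonds change. The blind forecast that the transition state would be central holds: the three forming and breaking bonds have made 41% of their change in bond order at the transition state, on average: by that measure (under 40% early, over 60% late) it is central; where it lies on the way, in per cent of the stretch, is another measure.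

The height of the saddle point comes out as a 25.2 kcal/mol barrier in electronic energy above the complex of the two partners at ωB97M-V/def2-TZVP//B3LYP-D3(BJ)/def2-SVP in the gas phase. For the path itself the figure is a 23.6 kcal/mol barrier in electronic energy above the complex of the two partners at B3LYP-D3(BJ)/def2-SVP in the gas phase. The blind forecast of 22.0 kcal/mol for the barrier in electronic energy above the complex of the two partners at B3LYP-D3(BJ)/def2-SVP in the gas phase lies 1.6 kcal/mol under the calculated value and counts as a hit.

As for the shape of the path, the blind forecast that the path would run in one stage holds: the path has a single stage.

Do the bonds change together or one after the other? The forecast that C6-B5 would change before C9-Cl4 along the path has the numbers leaning in its favour: they put C6-B5 ahead, though not by enough on every measure for a firm call. C6-B5 is further along than C9-Cl4 at the transition state. C6-B5 reaches half of its change at 36% of the stretch of the path in which the bonds change, and C9-Cl4 reaches half of its change at 49% of that stretch.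

And C9-Cl4 against B5-Cl4? Along the path C9-Cl4 and B5-Cl4 change together.

Now Cl4, between B5 and C9: 98% into the stretch of the path in which the bonds change, the electronic energy at B3LYP-D3(BJ)/def2-SVP in the gas phase stands at 3.1 kcal/mol below the complex of the two partners; C6-B5 is 1.59 Å long (bond order 0.91), C9-Cl4 is 1.78 Å long (0.99), B5-Cl4 is 2.63 Å long (0.15).

At 98% of that stretch the path is not yet at its end: the energy there lies 3.7 kcal/mol above the minimum at the product end of the path. The step has a reaction energy of -6.8 kcal/mol in electronic energy between the minima at the two ends of the path at B3LYP-D3(BJ)/def2-SVP in the gas phase.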